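Student: How high is the barrier for this rearrangement, and how much does that number depend on the level of theory?

Tutor: Let us begin with the structures, and here is the step as drawn: `C[C@H:2]1[N:8]=[CH:4]O[O:6]1>>C/[CH:2]=[N:8]/[CH:4]1O[O:6]1`. On the left stands a five-membered ring. C2 carries the methyl group and one hydrogen, and it is bonded to N8 and O6. C4 carries a hydrogen; it is joined to N8 by a double bond and to the second ring oxygen, which is bonded to O6. On the right, the methyl group is still on C2, and N8 links C2 to a three-membered ring made of C4 and the two oxygens.

What has to change? The C2-O6 bond breaks and the C4-O6 bond forms, so O6 passes from C2 to C4. The C4-N8 bond drops to a single bond, and the C2-N8 bond rises to a double bond. At the saddle point, C2, N8, C4 and O6 form a ring of four atoms.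

The saddle point and the minima on both sides were optimised at B3LYP-D3(BJ)/def2-SVP, and each other level here is a single point on those structures. So two questions are open. How high is the saddle point? And how far does that number differ from level to level?

Unless something else is named, an energy here is an electronic energy at B3LYP-D3(BJ)/def2-SVP in the gas phase, and a barrier is counted from the minimum at the reactant end of the path. For this step the calculation finds a barrier in electronic energy above the minimum at the reactant end of the path at B3LYP-D3(BJ)/def2-SVP in the gas phase that comes to 68.6 kcal/mol. The two ends of the path are linked by a 21.5 kcal/mol reaction energy in electronic energy between the minima at the two ends of the path at B3LYP-D3(BJ)/def2-SVP in the gas phase.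

The single points come next, one level after the other. The calculation reports a barrier in electronic energy above the minimum at the reactant end of the path at M06-2X/def2-TZVP//B3LYP-D3(BJ)/def2-SVP in the gas phase that comes to 74.4 kcal/mol. For this step it also has a 20.3 kcal/mol reaction energy in electronic energy between the minima at the two ends of the path at M06-2X/def2-TZVP//B3LYP-D3(BJ)/def2-SVP in the gas phase. Going from B3LYP-D3(BJ)/def2-SVP to M06-2X/def2-TZVP//B3LYP-D3(BJ)/def2-SVP, in electronic energy in the gas phase, raises the barrier, counted from the minimum at the reactant end of the path, by 5.7 kcal/mol.

The remaining level gets the same treatment. Its single points yield a barrier in electronic energy above the minimum at the reactant end of the path at ωB97M-V/def2-TZVP//B3LYP-D3(BJ)/def2-SVP in the gas phase that comes to 70.8 kcal/mol. They also yield a 21.3 kcal/mol reaction energy in electronic energy between the minima at the two ends of the path at ωB97M-V/def2-TZVP//B3LYP-D3(BJ)/def2-SVP in the gas phase. Going from B3LYP-D3(BJ)/def2-SVP to ωB97M-V/def2-TZVP//B3LYP-D3(BJ)/def2-SVP, in electronic energy in the gas phase, raises the barrier, counted from the minimum at the reactant end of the path, by 2.1 kcal/mol.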